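`CC[C:6](=[C:1]=[O:10])[C:9](C)=[O:7].CO[C:4]#[CH:8]>>CC[c:6]1[c:1](=[O:10])[cH:8][c:4](OC)[o:7][c:9]1C`

`C[C:9](=[O:7])[C:6](c1cccnc1)=[C:1]=[O:10].CO[C:4]#[CH:8]>>CO[c:4]1[o:7][c:9](C)[c:6](-c2cccnc2)[c:1](=[O:10])[cH:8]1`

Each of the two reactions drawn here, read from left to right, is a [4+2] cycloaddition of an alpha-oxoketene with an alkyne to a 4H-pyran-4-one.

The single change between the two structures is the group on C6: an ethyl group in the ethyl member, a 3-pyridyl group in the 3-pyridyl member. The ethyl group is joined to C6 by its methylene end. The 3-pyridyl group is a six-membered ring with one ring nitrogen, joined to C6 through a ring carbon that is separated from the nitrogen by one further carbon. In each member, C6 is double-bonded to C1, which is double-bonded to O10; C6 also carries C9, the carbonyl carbon of an acetyl group, whose oxygen is O7. The partner in each member is a terminal alkyne with a methoxy group on C4 and a hydrogen on C8. Two bonds form: O7-C4 joins the acetyl oxygen to the methoxy-bearing alkyne carbon, and C1-C8 joins the ketene carbon to the hydrogen-bearing alkyne carbon. No bond breaks outright. O7-C9 drops to a single bond, C6-C1 drops to a single bond, C9-C6 rises to a double bond, and the C4-C8 triple bond becomes a double bond. C6 forms no new bond to another atom; the changed group stands on this atom, next to C1 and C9. Each product has a six-membered ring of O7, C4, C8, C1, C6 and C9. In that ring, C1 carries O10 as a carbonyl oxygen, C4 the methoxy group, C9 a methyl group and C6 the ethyl or 3-pyridyl group.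

A barrier means, for both members, the height above the separated molecules; which barrier is the lower is said only for gaps over 1.0 kcal/mol; electronic energy and the level B3LYP-D3(BJ)/def2-SVP hold for every barrier here; each structure is the one optimised in the gas phase, and the solvent model is laid on it by a single point. In the gas phase the barrier is 7.2 kcal/mol for the ethyl member and 5.6 kcal/mol for the 3-pyridyl member; the gap is 1.6 kcal/mol, and the lower barrier is the 3-pyridyl member's. In a conductor-like polarizable continuum model of acetonitrile one finds a barrier of 9.8 kcal/mol for the ethyl member and of 8.0 kcal/mol for the 3-pyridyl member, a gap of 1.8 kcal/mol with the 3-pyridyl member as the lower. From the gas phase to the conductor-like model of acetonitrile the ethyl member's barrier moves by +2.6 kcal/mol and the 3-pyridyl member's by +2.4 kcal/mol; taken as the 3-pyridyl member's barrier less the ethyl member's, the gap is -1.6 kcal/mol in the gas phase and -1.8 kcal/mol in the conductor-like model of acetonitrile, a move of 0.2 kcal/mol. Taking the counted pairs of the class together, 299 pairs of 216 reactions, a single barrier moves by a median of 2.6 kcal/mol, the gap of a pair by a median of 0.4 kcal/mol, signs left aside; eight of ten gaps keep within 0.7 kcal/mol; among the 196 pairs with a called gap in the gas phase the order is the same in the conductor-like model of acetonitrile for 170, the other way round for 2 and too close to call for 24; this pair is among those counted. If a further pair of this class is in question, the gap in the gas phase stands for the gap in the conductor-like model of acetonitrile, give or take 0.7 kcal/mol in eight cases of ten; a barrier by itself moves by 2.6 kcal/mol in the median, at least twice as far as a gap (0.4 kcal/mol); these numbers are on the change of medium alone, not on how true the continuum model is. This pair's gap moves by 0.2 kcal/mol, within the 0.7 kcal/mol that eight of ten keep; and the order stands: the lower barrier is the 3-pyridyl member's in the gas phase and in the conductor-like model of acetonitrile.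

How often such an estimate holds was counted on some computed cases of the class; for further cases it may hold less often.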